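In `Fc1cc(F)cc([C:2]#[N+:1][N-:4][CH:6]=[CH2:5])c1>>Fc1cc(F)cc([C:2]2=[N:1][N:4]=[CH:6][CH2:5]2)c1` there is one bond to make, C2-C5, and none to break.

The step drawn here, read from left to right, is a 1,5-electrocyclisation of an N-vinyl nitrile imine.

In the reactant C2 carries the difluorophenyl ring and stands in a triple bond to N1. N1 bears the positive formal charge and N4 the negative one. N4 also holds the vinyl group, with C6 attached to it and C5 as the terminal methylene end. The product holds a five-membered ring and no formal charges. The difluorophenyl ring keeps its place on C2 on both sides of the arrow.

That ring is closed by C2-C5, and it runs through C2, N1, N4, C6 and C5. As drawn, C2-N1 drops to a double bond, N4-C6 rises to a double bond and C6-C5 drops to a single bond. Between N1 and N4 the drawing shows a single bond on both sides. In the product C5 carries two hydrogens and stands between C6 and C2, and C6 keeps its one hydrogen. A reader of these structures has several things to settle along the path: the height of the barrier, the place of the transition state and the progress of C2-C5.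

Two conventions hold for everything that comes next. The level is B3LYP-D3(BJ)/def2-SVP in the gas phase and the energies are given in electronic energy, unless something else is named; a barrier is counted from the minimum at the reactant end of the path. The charges are IAO charges and the bond orders are of Wiberg's kind, in the IAO basis.

C2 is the carbon that held the triple bond to N1, and C5 is the terminal carbon of the vinyl group. How long is C2-C5 on the climb? 24% into the stretch of the path in which the bonds change, the electronic energy at B3LYP-D3(BJ)/def2-SVP in the gas phase stands at 17.2 kcal/mol above the minimum at the reactant end of the path; C2-C5 is 2.49 Å long (bond order 0.24).

Where does the transition state lie? The transition state comes at 33% of the stretch of the path in which the bonds change.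

How far has the bond change come at that point? Judged by how far the bond change has come at the transition state, 28% (under 40% early, over 60% late), the transition state is early; the per cent of the stretch says where it lies on the way, which is another measure.

How high is the transition state? The calculation gives a barrier of 17.9 kcal/mol in electronic energy above the minimum at the reactant end of the path at B3LYP-D3(BJ)/def2-SVP in the gas phase. Beside it stands a barrier of 13.6 kcal/mol in electronic energy above the minimum at the reactant end of the path at ωB97M-V/def2-TZVP//B3LYP-D3(BJ)/def2-SVP in the gas phase.

Along the path the bonds change in one stage. Where along the stretch does C2-C5 reach the midpoint of its change? C2-C5 is half changed at 49% of the stretch of the path in which the bonds change.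

How long is C2-C5 further on? 76% into the stretch of the path in which the bonds change, the electronic energy at B3LYP-D3(BJ)/def2-SVP in the gas phase stands at 4.4 kcal/mol below the minimum at the reactant end of the path; C2-C5 is 1.91 Å long (bond order 0.83). The point at 76% of that stretch is not the path's end: its energy stands 34.1 kcal/mol above the minimum at the product end of the path. The step comes with a reaction energy of -38.5 kcal/mol in electronic energy between the minima at the two ends of the path at B3LYP-D3(BJ)/def2-SVP in the gas phase. B3LYP-D3(BJ)/def2-SVP puts this step's reaction energy too high: on the same geometries ωB97M-V/def2-TZVP gives -50.9 kcal/mol.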